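If all I have are the drawings of this step, how close can my estimates come?

Let us take it slowly, with a forecaster in your position. The forecaster could see the structures, the bonds that change, the level and the medium; it could see no number of the calculation, neither an energy nor a length. Here is the reaction as drawn: `S(c1c([C@]([O-:6])(OCC(F)(F)F)[NH2+:7]CCC)n(CC)c2ccc(C)cc12)c1ccc(Cl)cc1.[nH:10]1[c:8](=[O:1])cccc1>>C(C(F)(F)F)O[C@@](c1c(c2cc(ccc2n1CC)C)Sc1ccc(cc1)Cl)([NH:7]CCC)[OH:6].[OH:1][c:8]1[n:10]cccc1`. What happens here is a proton relay by way of 2-pyridone that turns a zwitterionic tetrahedral adduct into the neutral one.

Read the labels with me. In the substrate, N7 bears a formal positive charge and O6 a formal negative charge. Both sit on one tetrahedral carbon, which also holds the trifluoroethoxy group and a ring carbon. In the pyridone, H10 sits on N10, and O1 is doubly bonded to C8. Two bonds form, O6-H10 and H7-O1. Two bonds break, N7-H7 and N10-H10. O1-C8 turns into a single bond. In the products, O6 and O1 each carry a hydrogen, and N10 carries none.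

Now the reasoning from those drawings. The forecaster reasoned that separated charges on atoms bonded to the same carbon would be very costly in the gas phase. It expected their neutralisation to supply a strong driving force. The forecaster judged that O6 would remain strongly basic despite the trifluoroethoxy group. It reasoned that the proton on N7 would be unusually acidic because of the two oxygens on the neighbouring carbon. The forecaster concluded that both driving forces would point the same way, and it guessed a value for the barrier. It pictured one concerted but asynchronous transfer. The forecaster expected the oxyanion to pull H10 first, so the forming O6-H10 bond should be short at the saddle point. It reasoned that growing negative charge on O1 would then drive the removal of H7. It expected N7-H7 to be clearly stretched there.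

Now for the calculation. OrbMol v2 (a neural network potential) produced the energies and structures. As for the conventions, the measure is gas-phase free energy (Grimme's treatment of low modes, 298 K, 1 atm), from the starting minimum; at the reactant end the molecules lie together as a single complex.

The barrier comes out as a 2.0 kcal/mol barrier. The blind forecast of 3.0 kcal/mol for the barrier lies 1.0 kcal/mol over the calculated value. Beside it stands a reaction energy of -1.5 kcal/mol between the minima at either end, with the products together as one complex. At this level, and between these minima, the driving force is weaker than the forecaster expected. Just one starting conformer and arrangement of the partners was followed.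

Turn to the proton H10. For its new bond, the computation yields O6-H10 at 0.99 Å at the path's end and an O6-H10 distance of 1.15 Å at the saddle point. The guess of 1.12 Å for O6-H10 is 0.03 Å shorter than the calculated value. The bond that H10 gives up shows N10-H10 of length 1.05 Å in the path's first minimum and an N10-H10 distance of 1.35 Å at the saddle point.

Over on the other proton, the new bond to O1 has an H7-O1 length of 1.00 Å at the product end. O6-H10 at the saddle, 1.15 Å, is shorter than H7-O1, 1.49 Å.

The same picture can be read in another measure. GFN2-xTB provided the bond orders, of Wiberg's kind. The saddle point shows a bond order of 0.50 for O6-H10 at the saddle, a bond order of 0.36 for N10-H10 and a bond order of 0.19 for H7-O1. The carbon-oxygen bond of the pyridone carries a bond order of 1.38 for O1-C8.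

That leaves the proton H7 on N7, where the saddle point has a bond order of 0.70 for N7-H7. For the distance itself, the computation shows an N7-H7 separation of 1.04 Å at the path's start and an N7-H7 distance of 1.10 Å at the saddle. The forecast of 1.22 Å for N7-H7 is 0.12 Å longer than the calculated value. The potential approximates ωB97M-V with def2-TZVPD. A fit to DFT on similar steps lowered the energy of the saddle point by three tenths of a kcal/mol.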